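`FC(F)(F)[C:7]([CH:4]=[CH2:1])=[O:5].C[C:6]1=[CH:8]C1`

Which bonds have to be made and broken in this step: only C1-C6 and O5-C8, or others as well?

Start from the two sides as drawn: `FC(F)(F)[C:7]([CH:4]=[CH2:1])=[O:5].C[C:6]1=[CH:8]C1>>C[C@:6]12C[C@H:8]1[O:5][C:7](C(F)(F)F)=[CH:4][CH2:1]2`. The step drawn here, read from left to right, is a hetero-Diels-Alder reaction of a heterodiene with an alkene.

The heterodiene is `[CH2:1]=[CH:4][C:7](=[O:5])C(F)(F)F`, a four-atom chain O5, C7, C4, C1 with double bonds at C7-O5 and C1-C4. The chain ends at the oxygen O5 and at C1, a methylene end; C4 bears one hydrogen and C7 bears the trifluoromethyl group. The alkene is `C[C:6]1=[CH:8]C1`, a three-membered carbon ring whose double bond is C6-C8; C6 bears a methyl group, C8 bears one hydrogen, and the remaining ring atom is a methylene.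

On the product side, `C[C@@:6]12[CH2:1][CH:4]=[C:7](C(F)(F)F)[O:5][C@@H:8]1C2`, two bonds are new: C1-C6 forms between the methylene end and the carbon with the methyl group, and O5-C8 forms between the oxygen and the carbon with the hydrogen. C7-O5 drops to a single bond. C1-C4 drops to a single bond. C6-C8 drops to a single bond. C4-C7 rises to a double bond. No two atoms bonded on the left are parted on the right. The product has a six-membered ring that holds O5 and shares C6-C8 with the three-membered ring, and C6 and C8 are stereocentres.

By reaction energy is meant the difference between the separate, relaxed molecules of the two sides; both levels are run on one set of geometries, from B3LYP-D3(BJ)/def2-SVP; the energies are electronic, in the gas phase. This step's reaction energy reads -57.1 kcal/mol at B3LYP-D3(BJ)/def2-SVP and -50.2 kcal/mol at B3LYP-D3(BJ)/def2-TZVP; that is a shift of +6.9 kcal/mol. Within the class, over 174 counted steps, the same change of level shifts the reaction energy by +7.1 kcal/mol in the median, by +6.6 kcal/mol to +7.9 kcal/mol in eight of ten; this step, not one of those counted, lies inside that span. For a further step of this class, its reaction energy at B3LYP-D3(BJ)/def2-SVP plus 7.1 kcal/mol stands for the one at B3LYP-D3(BJ)/def2-TZVP, allowing 0.8 kcal/mol, that span's farthest reach from its median; the margin tells how well the one level can stand in for the other in this class, not how accurate either is. This step by the rule: -57.1 kcal/mol plus 7.1 kcal/mol comes to -50.0 kcal/mol; the calculation at B3LYP-D3(BJ)/def2-TZVP has -50.2 kcal/mol; the difference, 0.2 kcal/mol, is inside the margin.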